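I begin with what the forecaster could see: the drawn structures and the bonds that change. It could see no number from the calculation. The step as drawn: `[C:7](C)([CH3:4])([O:5][C:2](N([C@@H]1N=C(C=C(c2ccc(O)cc2)S1)c1ccc(F)cc1)CC(Oc1c(cc2c(c1)oc(cc2C)=O)[N+]([O-])=O)=O)=[O:6])C>>c1(C2C=C(c3ccc(O)cc3)S[C@@H](N=2)N([C:2](=[O:5])[OH:6])CC(Oc2cc3oc(cc(C)c3cc2[N+]([O-])=O)=O)=O)ccc(F)cc1.[CH2:4]=[C:7](C)C`. The drawing shows a loss of isobutene from a tert-butyl carbamate.

I read the drawing first. C2 is double-bonded to O6 and single-bonded to O5. O5 is bonded to C7, a tertiary carbon that carries three methyl groups. C4 is one of those methyl groups, and it carries H4. On the right, the former H4 sits on O6, and C7 and C4 share the double bond of isobutene. So O6-H4 forms, O5-C7 breaks and C4-H4 breaks. C2-O6 drops to a single bond, C2-O5 becomes double, and C7-C4 rises to a double bond. The rest of the molecule is drawn the same on both sides.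

Now I retell the forecaster's reasoning. The forecaster reasoned that C7 could carry positive charge well. It reasoned that the carbamate oxygens could carry negative charge. The forecaster pictured the transition state as a tight ion pair, a tertiary cation leaning on a carbamate anion. It expected O5-C7 to be stretched well beyond a normal single bond. It expected C4-H4 to be only moderately elongated. It expected the proton to come from an acidified methyl group. The forecaster thought the acetate arm and the sulfur-bearing ring carbon would withdraw electron density. It reasoned that this would make the departing fragment a better leaving group. That should lower the barrier modestly against simple alkyl carbamates. The forecaster reasoned that the gas phase would offer nothing to stabilize the charge separation, so the barrier should get no relief from that side.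

I leave the forecast and turn to the calculation. OrbMol v2 (a neural network potential) supplied both geometries and energies. The potential was trained to match ωB97M-V with def2-TZVPD. Every electronic energy includes a correction from a small network trained on like steps at the potential's target DFT level. Gas-phase electronic energy is meant, counted from the starting minimum.

How high is the climb? The step carries an activation barrier of 39.7 kcal/mol. The blind forecast of 39.0 kcal/mol for the barrier lies 0.7 kcal/mol under the calculated value. It also comes with an 11.9 kcal/mol reaction energy from start to end of the path, with the products still together as one complex. One starting conformer stands behind the barrier.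

Now the geometry, and I take the breaking bond to C7. The computation finds O5-C7 measuring 1.47 Å at the reactant end of the path and O5-C7 at 2.24 Å in the transition structure. The guess of 2.40 Å for O5-C7 is 0.16 Å longer than the calculated value. The forming bond to H4 comes next. I write down O6-H4 at 1.41 Å at the saddle and O6-H4 at 0.98 Å at the product end.

The Wiberg bond orders are those of GFN2-xTB. For the two bonds I have just looked at, I read a bond order of 0.27 for O6-H4 in the transition structure and a bond order of 0.17 for O5-C7. Around C2 I see a bond order of 1.35 for C2-O6 and a bond order of 1.47 for C2-O5. The double bond of isobutene shows a bond order of 1.38 for C7-C4. The methyl hydrogen's bond to carbon shows a bond order of 0.54 for C4-H4.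

One length remains. On C4 I set down C4-H4 at 1.09 Å at the path's reactant end and C4-H4 at 1.25 Å at the transition state. The forecast of 1.27 Å for C4-H4 is 0.02 Å longer than the calculated value. Zero-point energy is left out of the electronic energies, and a hydrogen moves in this step.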